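In `CC(C)(C)[CH:2]=[N+:5]=[N-:9].CO[C:7]#[CH:6]>>CO[C:7]1=[CH:6][C@H:2](C(C)(C)C)[N:5]=[N:9]1`, a tert-butyl group sits on the diazo carbon C2, a methoxy group sits on the alkyne carbon C7, and the other alkyne carbon, C6, bears a hydrogen. The nitrogen N5 stands between C2 and the terminal nitrogen N9. The step drawn here, read from left to right, is a 1,3-dipolar cycloaddition of a diazo compound to an alkyne. Partner A is `CC(C)(C)[CH:2]=[N+:5]=[N-:9]`, which bears C2, N5 and N9, and partner B is `[CH:6]#[C:7]OC`, which bears C6 and C7. Two bonds form, C2-C6 and N9-C7. A ring of five atoms closes in the product. C2-N5 drops to a single bond. C6-C7, a triple bond in partner B, is drawn as a double bond in the ring.

The forecaster reasoned that the methoxy group on C7 should raise the frontier orbitals of the alkyne and, mistakenly, that it should put the largest lobe of the alkyne's empty orbital on C6; this donor in fact makes C6 the nucleophilic end and C7 the electrophilic one. It reasoned that the largest lobe of the filled orbital of the diazo compound should lie on C2, and, from that view of the alkyne, that C2 with C6 should be the leading interaction. The forecaster argued that an electron-rich alkyne facing an electron-rich dipole should have no especially small orbital gap, and that the barrier should be somewhat raised by this. It also expected the tert-butyl group to add a penalty at C2 and to raise the filled orbital slightly, and that the two effects should partly offset each other. C2-C6 should be the shorter and further developed bond at the transition state. N9-C7 should stay long, with C7 expected, on the same mistaken view of the alkyne, to be less electrophilic and the nitrogen terminus expected to engage later.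

The saddle point itself comes next. The optimised structure has lengths of 2.29 Å for C2-C6 and 2.44 Å for N9-C7 at the transition state. The forecast of 2.25 Å for C2-C6 turned out 0.04 Å too short, which counts as a hit. For the other forming bond, the forecast of 2.55 Å for N9-C7 turned out 0.11 Å too long, which counts as a hit. By bond order is meant the Wiberg bond order in the IAO basis, by charge the IAO charge, at B3LYP-D3(BJ)/def2-SVP. In the same structure the calculation has C2-C6 with a bond order of 0.28 at the transition state and N9-C7 with a bond order of 0.20. Of the bonds already present in the partners, the optimised geometry shows C2-N5 with a bond order of 1.34, C6-C7 with a bond order of 2.47 and N5-N9 with a bond order of 2.27. C2-C6 has made 27% of its change in bond order, and N9-C7 has made 19% of its change in bond order. The blind forecast that C2-C6 would be further along than N9-C7 at the transition state has the numbers leaning in its favour: they put C2-C6 ahead, though not by enough on every measure for a firm call. The motion across the saddle point is carried by a single imaginary frequency of 431i cm-1. C2-C6 makes up 58% of the stretching of the two forming bonds in the imaginary mode, and N9-C7 makes up 42% of the stretching of the two forming bonds in the imaginary mode. On average the two forming bonds stand at 23% of their change in bond order at the transition state; this is an early transition state. Along the path the bonds change in one stage.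

Charges on the two partners can be read at both ends of this stretch of the path. Partner A starts from a charge of -0.24 e on C2 at the reactant end of the path and reaches a charge of -0.12 e on C2 at the transition state. Partner B shows a charge of 0.16 e on C7 at the reactant end of the path and a charge of 0.10 e on C7 at the transition state.

How high is the barrier? What follows is electronic energy at ωB97X-D/def2-TZVP on geometries from B3LYP-D3(BJ)/def2-SVP in the gas phase, with each barrier counted from the separated molecules, wherever nothing else is named. The calculation gives a barrier of 16.7 kcal/mol in electronic energy above the separated molecules at ωB97X-D/def2-TZVP//B3LYP-D3(BJ)/def2-SVP in the gas phase. The blind forecast of 18.0 kcal/mol for the barrier in electronic energy above the separated molecules at ωB97X-D/def2-TZVP//B3LYP-D3(BJ)/def2-SVP in the gas phase turned out 1.3 kcal/mol too high, which counts as a hit. What does it cost to bend each partner into shape? The electronic distortion energy of partner B at B3LYP-D3(BJ)/def2-SVP in the gas phase, 11.6 kcal/mol, is smaller than that of partner A, 13.2 kcal/mol. The 13.2 kcal/mol of electronic energy to distort partner A, the 11.6 kcal/mol of electronic energy to distort partner B and the electronic interaction energy of -14.0 kcal/mol between them add up to the barrier of 10.8 kcal/mol in electronic energy above the separated molecules at B3LYP-D3(BJ)/def2-SVP in the gas phase. Where does the step end? Its two sides stand apart by a -67.0 kcal/mol reaction energy in electronic energy between the separate, relaxed molecules of the two sides at ωB97X-D/def2-TZVP//B3LYP-D3(BJ)/def2-SVP in the gas phase.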